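`C[N:3]=[C:9]=Nc1cccc(C(F)(F)F)c1.C[C:7](=[O:2])[OH:6]`

The bonds to be made are N3-H6 and C9-O2, the bond to be broken is O6-H6, and the heavy atoms of all three carry these labels in the drawn reaction, `C[N:3]=[C:9]=Nc1cccc(C(F)(F)F)c1.C[C:7](=[O:2])[OH:6]>>C[NH:3]/[C:9](=N/c1cccc(C(F)(F)F)c1)[O:2][C:7](C)=[O:6]`. As drawn, from left to right, this step is an addition of a carboxylic acid to a carbodiimide over a ring of six, giving the O-acylisourea. On the left stand two separate molecules. One is the carbodiimide `C[N:3]=[C:9]=Nc1cccc(C(F)(F)F)c1`, in which C9 lies between two nitrogens and is doubly bonded to each. N3 bears a methyl group, and the other nitrogen bears a phenyl ring with a trifluoromethyl group in the meta position. The second molecule is the carboxylic acid `C[C:7](=[O:2])[OH:6]`, acetic acid, whose C7 holds the carbonyl oxygen O2 and the hydroxyl oxygen O6, with H6 on O6. On the right stands one molecule, the O-acylisourea `C[NH:3]/[C:9](=N/c1cccc(C(F)(F)F)c1)[O:2][C:7](C)=[O:6]`. N3 carries no hydrogen on the left, and H6 is the one it has on the right. The new partner of C9 is O2, the oxygen that was the carbonyl oxygen of the acid, and O6, the oxygen that gave up H6, ends bonded to C7 alone. N3-C9 drops to a single bond. O2-C7 drops to a single bond as well, and C7-O6 rises to a double bond. O2 now bridges C9 and C7, and O6 is the carbonyl oxygen of the acetyl group. The ring of the class runs through H6, O6, C7, O2, C9 and N3, and back to H6. The class is one in which two molecules become one; the geometries, the harmonic frequencies and the energies all come from one level, B3LYP-D3(BJ)/def2-SVP in the gas phase; the two reaction energies told here are taken between the separate, relaxed molecules of the two sides, as the product side's energy less the reactant side's; free energies are for ideal gases at 298.15 K, each species at 1 atm; the entropy term of a correction is minus that temperature times the change of entropy, so a loss of entropy gives it a plus sign. The electronic reaction energy of this step, -22.8 kcal/mol, becomes -6.4 kcal/mol in free energy: the correction amounts to +16.4 kcal/mol. Two molecules end as one, so free motion has turned into vibration: the entropy term alone comes to +14.3 kcal/mol; the rest of the correction, +2.1 kcal/mol, is zero-point energy and thermal enthalpy. Over 30,148 computed steps of every class in which two molecules become one (up to 28 non-hydrogen atoms), the correction has a median of +18.1 kcal/mol, and four in five lie between +16.0 kcal/mol and +19.8 kcal/mol; without a class to go by, the rule by the count of molecules gives the estimate: the electronic reaction energy plus 18.1 kcal/mol, with a margin of 2.1 kcal/mol. That margin comes from the classes counted, most of them cycloadditions, and does not hold for every class: many steps that join two molecules add only about 15 kcal/mol. In this one class 71 steps are counted: median correction +15.3 kcal/mol, four fifths of them between +14.6 kcal/mol and +16.4 kcal/mol; the step told here stands at the upper end of that range. With the class known, add 15.3 kcal/mol to a further step's electronic reaction energy to get the one in free energy, with a margin of 1.1 kcal/mol, and at least four in five of the counted corrections lie that near the median; both margins are on the correction between the two kinds of energy, neither on the level's own error. For this step the count of molecules alone leads to -4.7 kcal/mol, the calculation to -6.4 kcal/mol: a gap of 1.7 kcal/mol, inside the count's margin of 2.1 kcal/mol. The class's rule on this step: -22.8 kcal/mol plus 15.3 kcal/mol gives -7.5 kcal/mol, which lies 1.1 kcal/mol from the computed -6.4 kcal/mol, inside the class's margin of 1.1 kcal/mol; of the two the class's rule lands nearer.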